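The forecaster had the drawn structures of the two molecules and of the product, the list of bonds that change and the question to be answered, and it had no number from any calculation. As drawn, from left to right, this step is a [2+2] cycloaddition of two ketenes to a 4-alkylidene beta-lactone (the diketene type). Partner A is `CC[CH:4]=[C:8]=O`, which bears C4 and C8, and partner B is `[O:7]=[C:6]=CCl`, which bears C6 and O7. Partner A carries an ethyl group on C4, and C8 holds the oxygen of that ketene. Partner B carries a chlorine on the carbon next to C6, and O7 is the oxygen of that ketene. Two bonds form, C4-C6 and C8-O7. C4-C8 drops to a single bond, and so does C6-O7. The product is drawn with a four-membered ring that holds one oxygen atom. In that drawing C8 is a carbonyl carbon, and C6 has a double bond to the chlorine-bearing carbon outside the ring.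

From these drawings the forecaster reasoned that C4 would be the nucleophilic end. The ethyl group was expected to raise the electron density there. The forecaster argued that C6 should be the electrophilic site under the inductive pull of the chlorine. O7 was then expected to swing onto C8 and complete the ring. The forecaster judged the two partners to be matched in push-pull fashion. C4-C6 should therefore be well on its way at the saddle point, and C8-O7 should only be beginning to form. One bond at a partial-bonding distance and the other still long should mean an early transition state. Only modest distortion of either ketene was expected. The forecaster thought that the ethyl group and the chlorine should noticeably lower the barrier of parent ketene dimerization.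

What does the calculation make of this encounter? The search for the saddle point ends at a structure with a single imaginary frequency of 257i cm-1. The path runs in one stage. How close have the reacting atoms come at that point? The optimised structure has C4-C6 at 1.73 Å at the transition state. The forecast of 2.05 Å for C4-C6 came out 0.32 Å too long. The carbon-oxygen contact appears as C8-O7 at 2.47 Å. For this second distance, the forecast of 2.45 Å for C8-O7 came out 0.02 Å too short, which counts as a hit. Next come C4-C6 at 1.51 Å at the product end of the path and C8-O7 at 1.40 Å.

Distances alone leave the electronic side of the structure open. For that side, the charges are IAO charges and the bond orders are of Wiberg's kind, in the IAO basis, at B3LYP-D3(BJ)/def2-SVP. The two forming bonds appear with C4-C6 with a bond order of 0.64 at the transition state and C8-O7 with a bond order of 0.12. The two bonds drawn double in the partners appear with C4-C8 with a bond order of 1.24 and C6-O7 with a bond order of 1.51. C4-C6 stands at 64% of its change in bond order, and C8-O7 stands at 12% of its change in bond order. On average the two forming bonds stand at 38% of their change in bond order. The blind forecast that the transition state would be early holds: the saddle point is early. Along the path C8-O7 lags behind C4-C6. Of the stretching of the two forming bonds in the imaginary mode, C8-O7 makes up 56%.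

How is charge spread over the reacting atoms? The ethyl-bearing carbon has a charge of -0.36 e on C4 at the reactant end of the path, set beside a charge of -0.22 e on C4 at the transition state. Its neighbour in partner A has a charge of 0.42 e on C8 at the reactant end of the path, set beside a charge of 0.55 e on C8 at the transition state. In partner B the carbon attacked by C4 has a charge of 0.43 e on C6 at the reactant end of the path, set beside a charge of 0.28 e on C6 at the transition state. The oxygen of partner B has a charge of -0.25 e on O7 at the reactant end of the path, set beside a charge of -0.52 e on O7 at the transition state.

The frontier orbitals and the energies remain. Partner A has the HOMO of partner A at -6.3 eV at B3LYP-D3(BJ)/def2-SVP and the LUMO of partner A at -1.0 eV at B3LYP-D3(BJ)/def2-SVP. Partner B has the HOMO of partner B at -6.6 eV at B3LYP-D3(BJ)/def2-SVP and the LUMO of partner B at -2.2 eV at B3LYP-D3(BJ)/def2-SVP. The gap from the HOMO of partner B to the LUMO of partner A at B3LYP-D3(BJ)/def2-SVP, 5.6 eV, is larger than the gap from the HOMO of partner A to the LUMO of partner B at B3LYP-D3(BJ)/def2-SVP, 4.1 eV.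

Energies need a convention. Unless something else is named, an energy here is an electronic energy at ωB97M-V/def2-TZVP on geometries from B3LYP-D3(BJ)/def2-SVP in the gas phase, and a barrier is counted from the complex of the two partners. The step as a whole carries a -33.9 kcal/mol reaction energy in electronic energy between the minima at the two ends of the path at ωB97M-V/def2-TZVP//B3LYP-D3(BJ)/def2-SVP in the gas phase. What does it take to bring the two molecules into the shape of the saddle point? The electronic distortion energy of partner A at B3LYP-D3(BJ)/def2-SVP in the gas phase, 11.4 kcal/mol, is smaller than that of partner B, 29.2 kcal/mol. Against this stands an electronic interaction energy of -28.7 kcal/mol between the two distorted partners at the transition state at B3LYP-D3(BJ)/def2-SVP in the gas phase. The 11.4 kcal/mol of electronic energy to distort partner A, the 29.2 kcal/mol of electronic energy to distort partner B and the electronic interaction energy of -28.7 kcal/mol between them add up to the barrier of 11.9 kcal/mol in electronic energy above the separated molecules at B3LYP-D3(BJ)/def2-SVP in the gas phase. At this level, the distortion of partner B is larger than the modest one that the forecaster expected. The calculation then gives a barrier in electronic energy above the complex of the two partners at ωB97M-V/def2-TZVP//B3LYP-D3(BJ)/def2-SVP in the gas phase that comes to 16.8 kcal/mol. The blind forecast of 23.0 kcal/mol for the barrier in electronic energy above the complex of the two partners at ωB97M-V/def2-TZVP//B3LYP-D3(BJ)/def2-SVP in the gas phase came out 6.2 kcal/mol too high.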